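I have `CC[C:9](=[O:3])[CH:1](O)[O:5]C>>CC[C:9]1([O:5]C)[O:3][CH:1]1O`: what happens to C9-O5, C1-O3, C1-O5 and C9-O3, and how high is the barrier?

The class of this step gathers steps that start from one molecule, drawn from two public data sets and recomputed alike, in each of which, as here, two carbon-oxygen bonds form, a carbon-oxygen bond breaks and a carbon-oxygen double bond becomes a single bond. Membership goes by the changing bonds and by which of them share an atom, not by what else the molecule bears; the largest member has 10 non-hydrogen atoms.

Take the bonds by their labels. C9-O5 forms and C1-O3 forms, C1-O5 breaks, and C9-O3 drops to a single bond. The starting molecule is an open-chain ketone and carries no formal charge. C9 is its carbonyl carbon, double-bonded to O3, and its other two neighbours are an ethyl group and C1. C1 carries one hydrogen, a hydroxyl group and O5, and the methyl group sits on O5. O3 has C9 as its only neighbour, whereas O5 stands between C1 and that methyl group. In the step, O5 passes from C1 to C9 with its methyl group, while O3 stays on C9 and takes up a bond to C1. At the saddle point the reacting atoms form a ring of four atoms. The product is a neutral epoxide, new in having a three-membered ring of C9, O3 and C1. C9 now has four neighbours, among them the methoxy group through O5, and C1 keeps four, with O3 in the place of O5.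

Counted from the minimum at the reactant end of the path: electronic energies, gas phase, geometries from B3LYP-D3(BJ)/def2-SVP throughout. Between B3LYP/def2-SVP and B3LYP-D3(BJ)/def2-SVP this step's barrier moves by -0.7 kcal/mol: from 64.7 kcal/mol to 64.0 kcal/mol. Over 72 steps of the class, computed alike, that change has a median of -0.2 kcal/mol; its middle eight tenths run from -0.8 kcal/mol to +0.4 kcal/mol: this step lies inside that span. A small median move, -0.2 kcal/mol: the allowance is what to mind; for a next step of this class computed alike, add the class's median to its barrier at B3LYP/def2-SVP and allow 0.6 kcal/mol either way for the barrier at B3LYP-D3(BJ)/def2-SVP: in the class itself that held for eight of ten or more of the steps. This step's own barriers, 64.7 kcal/mol at B3LYP/def2-SVP and 64.0 kcal/mol at B3LYP-D3(BJ)/def2-SVP, differ by 0.7 kcal/mol; once the median is added the distance is 0.5 kcal/mol (the sum: 64.5 kcal/mol): within the allowance. This step belongs to the 72 steps counted.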